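On the left of the reaction as drawn, `F[C:2]F.CC(=O)c1ccc([C:5]#[C:4]C(F)(F)F)cc1>>CC(=O)c1ccc([C:5]2=[C:4](C(F)(F)F)[C:2]2(F)F)cc1`, two fluorine atoms sit on C2, a trifluoromethyl group sits on C4, and C5 carries a benzene ring with an acetyl group para to it. The step drawn here, read from left to right, is an addition of a singlet carbene to an alkyne (a cyclopropene forms).

The carbene, `F[C:2]F`, is a single carbon with two fluorine atoms: C2 has two bonds, carries no hydrogen and bears no formal charge as drawn. The alkyne, `CC(=O)c1ccc([C:5]#[C:4]C(F)(F)F)cc1`, is internal, with a substituent at each end and no hydrogen on C4 or C5. Its two ends are distinct: C4 is joined to a carbon holding three fluorine atoms, and C5 to a carbon of the benzene ring. The acetyl group is a methyl ketone attached through its carbonyl carbon.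

The right side holds one molecule, `CC(=O)c1ccc([C:5]2=[C:4](C(F)(F)F)[C:2]2(F)F)cc1`, which contains every atom of the two molecules on the left; no third species appears beside it. Two bonds form, C2-C5 and C2-C4, both drawn single. No pair of bonded atoms is parted on the product side. C5-C4 is drawn triple in the alkyne and double in the product. The product contains a three-membered ring. In that ring, C2 has four single bonds, two to fluorine and two to the carbons of the ring, while C4 and C5 are the doubly bonded pair. Every atom on the right is drawn with zero formal charge.

Reaction energies are differences between the separate, relaxed molecules of the two sides; the geometries come from B3LYP-D3(BJ)/def2-SVP and stay the same at both levels; the energies are electronic, in the gas phase. For this step the calculation gives a reaction energy of -54.4 kcal/mol at M06-2X/def2-TZVP and of -51.7 kcal/mol at ωB97M-V/def2-TZVP; that is a shift of +2.7 kcal/mol. Over 239 counted steps of this class, shifts run from +1.9 kcal/mol to +3.4 kcal/mol in eight cases of ten, with a median of +2.7 kcal/mol; this step is among those counted and lies inside that span. For a further step in this class, add 2.7 kcal/mol to the value at M06-2X/def2-TZVP, and the result estimates that step's reaction energy at ωB97M-V/def2-TZVP, usually to within 0.8 kcal/mol (how far that span reaches from its median); the margin tells how well the one level can stand in for the other in this class, not how accurate either is. On this step -54.4 kcal/mol plus 2.7 kcal/mol gives -51.7 kcal/mol, which is the value computed at ωB97M-V/def2-TZVP to the tenth.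

How often such an estimate holds was counted on some computed cases of the class; for further cases it may hold less often.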